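The bond to be made in `NC(=O)[C:1](/[CH:4]=[CH:7]\[CH:6]=[CH2:3])=[O:5]>>NC(=O)[C:1]1=[CH:4][CH:7]=[CH:6][CH2:3][O:5]1` is C3-O5; what has to give way is the double-bond character of C1-O5, C3-C6 and C4-C7, each of which drops to a single bond, while C1-C4 and C6-C7 each rise to a double bond. The step drawn here, read from left to right, is a 6 pi electrocyclic ring closure. The reactant `[CH2:3]=[CH:6]/[CH:7]=[CH:4]\[C:1](=[O:5])C(N)=O` is an open chain that starts at a primary amide group and ends in the methylene carbon C3. C1 is a ketone carbon: it bears O5 through a double bond and has single bonds to the amide carbonyl carbon and to C4. C4 and C7 each carry one hydrogen and share a double bond, with C1 and C6 on the same side of it as drawn. C6 carries one hydrogen and is double-bonded to C3, which carries two. Three double bonds therefore alternate with single bonds along the path from O5 to C3, and these two atoms are the ends of that path. All hydrogens stay on the carbons that carry them in the reactant, and the amide group stays on C1 with its own bonds unchanged. The product `NC(=O)[C:1]1=[CH:4][CH:7]=[CH:6][CH2:3][O:5]1` holds a new six-membered ring with one oxygen atom in it. In that ring O5 links C1 to the methylene carbon C3, and C1 bears the amide group as one end of the new C1-C4 double bond, while the second new double bond joins C6 and C7.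

Both barriers are electronic energies in the gas phase, counted from the reactant at its lowest located minimum, on geometries from B3LYP-D3(BJ)/def2-SVP. Between M06-2X/def2-TZVP and ωB97M-V/def2-TZVP this step's barrier moves by -0.8 kcal/mol: from 22.9 kcal/mol to 22.1 kcal/mol. Its class, 171 steps computed alike, has a median of -0.4 kcal/mol for that change, with eight of ten from -1.0 kcal/mol to +0.2 kcal/mol: this step lies inside that span. The class's median move, -0.4 kcal/mol, is small: what counts on a next step of this class computed alike is the allowance: the barrier at M06-2X/def2-TZVP with the median added came within 0.6 kcal/mol of the barrier at ωB97M-V/def2-TZVP in eight of ten or more of these steps. For this step too the sum came within the allowance: 22.5 kcal/mol, 0.4 kcal/mol from its barrier at ωB97M-V/def2-TZVP.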